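`N[C:5](C1[CH2:4][CH:9]1[OH:6])=[O:8]`

Let us start with the bonds. C4-C5 forms and O8-H6 forms; C9-C4 breaks and O6-H6 breaks. Alongside these, C9-O6 rises to a double bond and C5-O8 drops to a single bond. We write the whole step on the board as `N[C:5](C1[CH2:4][CH:9]1[OH:6])=[O:8]>>N[C:5]1([OH:8])C([CH:9]=[O:6])[CH2:4]1`.

We begin from `N[C:5](=[O:8])C1[CH2:4][CH:9]1[OH:6]`, a three-membered carbon ring that carries a hydroxyl group on C9 and, on the neighbouring ring carbon, a primary amide whose carbonyl carbon is C5. The methylene C4 lets go of C9 and takes hold of C5, so one three-membered ring opens and another closes, now with C5 as a ring member. The hydrogen H6 travels from O6 to O8. What was the carbinol carbon ends as an aldehyde, what was the amide carbonyl ends as a carbon bearing both an amino and a hydroxyl group, and we arrive at `N[C:5]1([OH:8])[CH2:4]C1[CH:9]=[O:6]`. At the saddle point the reacting atoms C4, C5, O8, H6, O6 and C9 form a ring of six.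

Now we need an energy, and with it a convention: the level is B3LYP-D3(BJ)/def2-SVP in the gas phase and the energies are given in electronic energy, unless something else is named; a barrier is counted from the minimum at the reactant end of the path. The saddle point and the minima on both sides of it were optimised there, and every other level enters as a single point on those structures. Two questions go on the board. How much does the barrier move when we change the level? And how high is it in each case?

We take the shifts one level after another, starting with the same method without its correction term: going from B3LYP-D3(BJ)/def2-SVP to B3LYP/def2-SVP//B3LYP-D3(BJ)/def2-SVP, in electronic energy in the gas phase, moves the barrier, counted from the minimum at the reactant end of the path, by 0.9 kcal/mol, which counts as about the same. Next on our board, going from B3LYP-D3(BJ)/def2-SVP to M06-2X/def2-TZVP//B3LYP-D3(BJ)/def2-SVP, in electronic energy in the gas phase, raises the barrier, counted from the minimum at the reactant end of the path, by 7.3 kcal/mol. For the third of them, going from B3LYP-D3(BJ)/def2-SVP to ωB97M-V/def2-TZVP//B3LYP-D3(BJ)/def2-SVP, in electronic energy in the gas phase, raises the barrier, counted from the minimum at the reactant end of the path, by 5.2 kcal/mol.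

Then the barriers themselves, in the same order of levels: keeping the structures of the saddle point and of the minima on both sides as B3LYP-D3(BJ)/def2-SVP gave them, the barrier in electronic energy above the minimum at the reactant end of the path in the gas phase is 50.2 kcal/mol at B3LYP-D3(BJ)/def2-SVP, 51.1 kcal/mol at B3LYP/def2-SVP, 57.5 kcal/mol at M06-2X/def2-TZVP and 55.4 kcal/mol at ωB97M-V/def2-TZVP.

What remains is the energy of the product end relative to the reactant end. At the geometry's own level we find a reaction energy of 18.0 kcal/mol in electronic energy between the minima at the two ends of the path at B3LYP-D3(BJ)/def2-SVP in the gas phase. The first single point comes with a reaction energy of 18.3 kcal/mol in electronic energy between the minima at the two ends of the path at B3LYP/def2-SVP//B3LYP-D3(BJ)/def2-SVP in the gas phase. We write beside it a reaction energy of 17.8 kcal/mol in electronic energy between the minima at the two ends of the path at M06-2X/def2-TZVP//B3LYP-D3(BJ)/def2-SVP in the gas phase. The final entry on the board is a reaction energy of 17.3 kcal/mol in electronic energy between the minima at the two ends of the path at ωB97M-V/def2-TZVP//B3LYP-D3(BJ)/def2-SVP in the gas phase.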